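Bonds to make and break are where I begin, and here is the drawing: `C[C@@H:6]1[O:9][CH:5]=[C:3]1C1OCCO1>>C/[CH:6]=[C:3](\C1OCCO1)[CH:5]=[O:9]`. O9-C6 breaks. It is the one bond drawn as breaking. No bond forms between atoms that were apart. O9-C5 rises to a double bond. C3-C6 rises to a double bond. C5-C3 drops to a single bond.

I check the drawing atom by atom. On the left, O9, C5, C3 and C6 make a four-membered ring. C6 bears the methyl group and one hydrogen. C5 bears one hydrogen. C3 bears a five-membered ring with two oxygens. On the right, the four-membered ring is gone. The chain runs from the methyl group through C6 to C3, then on through C5 to O9, a carbonyl oxygen. The five-membered ring stays on C3.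

The step drawn here, read from left to right, is a four-electron ring opening of a 2H-oxete.

The atoms are settled. Now the energy. I have one set of structures: the saddle point and the minima on both sides were optimised at B3LYP-D3(BJ)/def2-SVP in gas phase. Every other level here is a single point on those structures. How high is the barrier at the optimising level? What does each other level give for this same saddle point? How far does each one stand from the optimising level? I take them in that order.

What follows is electronic energy at B3LYP-D3(BJ)/def2-SVP in the gas phase wherever nothing else is named, with each barrier counted from the reactant at its lowest located minimum.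

The step, to begin with, has a 22.9 kcal/mol barrier in electronic energy above the reactant at its lowest located minimum at B3LYP-D3(BJ)/def2-SVP in the gas phase. Keeping the structures, I take the next single point and write down a 23.7 kcal/mol barrier in electronic energy above the reactant at its lowest located minimum at B3LYP/def2-SVP//B3LYP-D3(BJ)/def2-SVP in the gas phase. Then I note a 29.7 kcal/mol barrier in electronic energy above the reactant at its lowest located minimum at M06-2X/6-31G(d)//B3LYP-D3(BJ)/def2-SVP in the gas phase. The list of barriers closes with a 26.4 kcal/mol barrier in electronic energy above the reactant at its lowest located minimum at ωB97M-V/def2-TZVP//B3LYP-D3(BJ)/def2-SVP in the gas phase.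

Now the reaction energies, in the same order of levels. How does the open chain stand against the ring? For this step I start with a reaction energy of -27.7 kcal/mol in electronic energy between the separate, relaxed molecules of the two sides at B3LYP-D3(BJ)/def2-SVP in the gas phase. Beside it I put a reaction energy of -27.2 kcal/mol in electronic energy between the separate, relaxed molecules of the two sides at B3LYP/def2-SVP//B3LYP-D3(BJ)/def2-SVP in the gas phase. Then comes a reaction energy of -23.1 kcal/mol in electronic energy between the separate, relaxed molecules of the two sides at M06-2X/6-31G(d)//B3LYP-D3(BJ)/def2-SVP in the gas phase. I close this list with a reaction energy of -23.9 kcal/mol in electronic energy between the separate, relaxed molecules of the two sides at ωB97M-V/def2-TZVP//B3LYP-D3(BJ)/def2-SVP in the gas phase.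

That leaves the shifts of the barrier, and I keep the same order of levels for them.

Set against B3LYP-D3(BJ)/def2-SVP, B3LYP/def2-SVP//B3LYP-D3(BJ)/def2-SVP moves the barrier, counted from the reactant at its lowest located minimum, by 0.8 kcal/mol, which counts as about the same, both in electronic energy in the gas phase. Next, set against B3LYP-D3(BJ)/def2-SVP, M06-2X/6-31G(d)//B3LYP-D3(BJ)/def2-SVP raises the barrier, counted from the reactant at its lowest located minimum, by 6.8 kcal/mol, both in electronic energy in the gas phase. And for the remaining single point, set against B3LYP-D3(BJ)/def2-SVP, ωB97M-V/def2-TZVP//B3LYP-D3(BJ)/def2-SVP raises the barrier, counted from the reactant at its lowest located minimum, by 3.5 kcal/mol, both in electronic energy in the gas phase.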